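`Cc1sc(Nc2cc(Cl)cc(Cl)c2)nc1[C:7](C)=[O:5].[IrH+:4]<-1<-2<-3<-4<-5([N:3](S(C)(=O)=O)CC[NH2:6]5)<-[c]5([c]1(C)[c-]2([c]4(C)[c]35C)C)C`

You asked what this step actually does, and the first answer is what stays the same on both sides: the thiazole ring with its methyl group and its dichlorophenyl amine, the carbon ring on the metal, and the carbon chain between N3 and N6. Here are the thiazolyl methyl ketone and its iridium hydride partner: `Cc1sc(Nc2cc(Cl)cc(Cl)c2)nc1[C:7](C)=[O:5].[IrH+:4]<-1<-2<-3<-4<-5([N:3](S(C)(=O)=O)CC[NH2:6]5)<-[c]5([c]1(C)[c-]2([c]4(C)[c]35C)C)C>>Cc1sc(Nc2cc(Cl)cc(Cl)c2)nc1[C@H:7](C)[OH:5].[Ir+:4]<-1<-2<-3<-45(<-[c-]6([c]4(C)[c]1([c]2([c]63C)C)C)C)[N:3](S(=O)(C)=O)CC[NH:6]5`. The step is the reduction of a carbonyl group by an iridium hydride and the amine bound beside it. An arrow in the drawing marks a ligand atom that lends electrons to the metal, and neighbouring carbons with arrows are held side-on as one unit. Both energies and geometries were taken from OrbMol v2 (a neural network potential). At the start Ir4 holds pentamethylcyclopentadienyl and a mesylated ethylenediamine. On the ketone, C7 carries a methyl group and the thiazole ring, and O5 is its carbonyl oxygen. As drawn, C7-H4 and O5-H6 form while Ir4-H4 and N6-H6 break. The end of the drawing holds a secondary alcohol at C7, with its configuration written in, beside an iridium complex that keeps N3 and N6. The whole is neutral, as the charges drawn on the metal and on its ring cancel.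

The drawing leaves three things open. Do the partners stay together? How far along is each hydrogen at the transition state? What happens to the hold of the metal on its nitrogens? Take the shape first. The two molecules lie together as a single complex at the start and at the end. Start with the hydride. Ir4-H4 is 1.58 Å before the step and 1.91 Å at the saddle point. At the saddle point C7-H4 is 1.22 Å, after the step 1.10 Å. At the saddle point the angle Ir4-H4-C7 comes to 152°. Now follow the proton. Before the step N6-H6 is 1.02 Å, at the saddle point 1.13 Å. O5-H6 is 0.98 Å after the step. The angle N6-H6-O5 is 163° at the saddle. At the transition state the hydride lies nearer to carbon than to the metal but still bridges both, and the proton is on the move. No length is given for O5-H6 in the transition state, where the method is less sure. Then look at the frame around both hydrogens. At the saddle point O5-C7 reads 1.32 Å; it is 1.22 Å before the step and 1.41 Å after the step. Ir4-N6 is 2.15 Å before the step, 2.10 Å at the transition state and 1.99 Å after the step. Ir4-N3 is 2.16 Å before the step, 2.08 Å at the saddle point and 2.01 Å after the step.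

OrbMol v2 approximates ωB97M-V/def2-TZVPD, and a small network trained at that level on similar steps corrected the electronic energies. Now the energies can be read along the path. Energies are gas-phase electronic energy, counted from the first minimum. The path runs through a saddle point 17.4 kcal/mol above the start. One conformer and arrangement of the partners was followed, and a lower one is not ruled out. That saddle point also sets a return barrier of 15.5 kcal/mol. The end lies 1.9 kcal/mol above the start. Zero-point energy is not part of the electronic energies, while a hydrogen moves in this step. This is a single step of the cycle, from a complex treated as formed.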